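`C[Si](C)(C)[C:4]1=[CH:1][CH2:8][C:6](=[O:9])[CH2:5]1`

A carbonyl group stands at C6 of `C[Si](C)(C)[C:4]1=[CH:1][CH2:8][C:6](=[O:9])[CH2:5]1`, with the methylene carbons C5 and C8 on either side of it, and a trimethylsilyl group stands on C4, the ring carbon next to C5. The step as drawn is `C[Si](C)(C)[C:4]1=[CH:1][CH2:8][C:6](=[O:9])[CH2:5]1>>C[Si](C)(C)[C:4]([CH:1]=[CH2:8])=[CH2:5].[C-:6]#[O+:9]`. As drawn, from left to right, this step is a cheletropic loss of carbon monoxide from a cyclic ketone to a diene. On the left stands one molecule, a cyclic ketone with a five-membered carbon ring. Its ring double bond lies between C4 and C1. On the right stand two molecules: the open-chain diene `C[Si](C)(C)[C:4]([CH:1]=[CH2:8])=[CH2:5]` and carbon monoxide, `[C-:6]#[O+:9]`. C8-C6 and C5-C6 break in this step, which takes C6 and O9 out of the ring as one unit and opens it. No new bond joins two atoms that were apart on the left. C1-C4 drops to a single bond. C8-C1 rises to a double bond, and C4-C5 rises to a double bond, so the two double bonds of the diene end at the methylene carbons C8 and C5. C6-O9, the double bond of the ketone, rises to the triple bond of carbon monoxide, in which C6 carries a formal negative charge and O9 a formal positive charge. The two breaking bonds differ in their surroundings as drawn: C5-C6 lies on the side of C4, the carbon with the silyl group, and C8-C6 lies on the side of C1, which carries one hydrogen. In the diene, C4 and C1 are the two inner carbons. Throughout this class one molecule becomes two; for both reaction energies the reactant side's energy is taken off the product side's: a difference between the separate, relaxed molecules of the two sides; geometries, harmonic frequencies and energies are all computed at B3LYP-D3(BJ)/def2-SVP in the gas phase; free energies are for ideal gases at 298.15 K, each species at 1 atm. This step's reaction energy: 31.0 kcal/mol in electronic energy, 17.1 kcal/mol in free energy; the correction is -13.9 kcal/mol. -11.4 kcal/mol is the entropy term by itself: splitting one molecule into two trades vibration for translation and rotation; the remaining -2.5 kcal/mol of the correction comes from zero-point energy and thermal enthalpy. Leaving the class aside and counting all 8,144 computed steps in which one molecule becomes two, none larger than 24 non-hydrogen atoms, -15.1 kcal/mol is the median correction, and from -17.1 kcal/mol to -13.3 kcal/mol lie four in five; without a class to go by, the estimate is the electronic reaction energy less 15.1 kcal/mol, give or take 2.0 kcal/mol. The margin is too narrow for some kinds of splitting, though, which take off about 18 kcal/mol. The 454 steps counted for this class have their median correction at -14.8 kcal/mol, and four in five of the corrections lie between -15.3 kcal/mol and -14.1 kcal/mol; this step's own correction lies over that range. The class's rule gives a further step's reaction energy in free energy as its electronic reaction energy less 14.8 kcal/mol, give or take 0.7 kcal/mol, that range's farthest reach from its median; neither margin says how accurate a reaction energy is at this level: each measures the spread of the correction. For this step the coarser estimate is 15.9 kcal/mol, the computed value 17.1 kcal/mol: 1.2 kcal/mol away, inside the coarser rule's margin of 2.0 kcal/mol. The class's rule, worked likewise: 31.0 kcal/mol less 14.8 kcal/mol gives 16.2 kcal/mol, 0.9 kcal/mol from the computed 17.1 kcal/mol, outside the class's margin of 0.7 kcal/mol; the nearer estimate is the class's.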